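`c1ccc([N-:9][N+:3]#[CH:1])cc1.c1cncc([C:4]#[CH:6])c1`

Which quantity changes along with the barrier when the group on C4 of the alkyne partner is varied in this ring closure?

The answer starts from the reaction as drawn for the 3-pyridyl member: `c1ccc([N-:9][N+:3]#[CH:1])cc1.c1cncc([C:4]#[CH:6])c1>>c1ccc(-[n:9]2[n:3][cH:1][cH:6][c:4]2-c2cccnc2)cc1`. One partner, `c1ccc([N-:9][N+:3]#[CH:1])cc1`, holds the chain C1, N3, N9. C1 carries a hydrogen, N3 a positive formal charge, N9 a negative formal charge and a phenyl ring. The other partner, `c1cncc([C:4]#[CH:6])c1`, is a terminal alkyne: C6 carries a hydrogen and C4 carries the group that varies. Two bonds form, C1-C6 and N9-C4, and the reacting atoms make a ring of five atoms at the transition state. In the product, `c1ccc(-[n:9]2[n:3][cH:1][cH:6][c:4]2-c2cccnc2)cc1`, the ring runs from N9 through N3, C1, C6 and C4 back to N9. The phenyl ring stands on N9 and the 3-pyridyl group on C4. C1-N3 is drawn as a triple bond in the first partner, C6-C4 is drawn as a triple bond in the alkyne, and both lie inside the ring in the product.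

All four members share the partner with the phenyl ring, the terminal C6 and this pair of new bonds. They differ in one place, the group on C4, and that group stands directly on a reacting atom. In the product it sits on the ring atom next to N9. The other three alkynes are `[CH:6]#[C:4]B(OC)OC`, `[CH:6]#[C:4]c1ccccn1` and `[CH:6]#[C:4]c1ccc(F)cc1`. As drawn, they fall into two groups. In the dimethoxyboryl member, a boron atom is bonded to C4, and that boron carries two methoxy groups. In the other three members, C4 is bonded to a carbon atom of a ring of six atoms. Within those three, the 3-pyridyl and 2-pyridyl groups hold a ring nitrogen. In the 2-pyridyl group that nitrogen is bonded directly to the carbon attached to C4, whereas in the 3-pyridyl group one carbon lies between them. The ring of the 4-fluorophenyl group holds carbon atoms alone, with the fluorine opposite the carbon attached to C4.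

How high is the barrier for each group? Unless something else is named, barriers are counted from the separated molecules and given in electronic energy, in the gas phase, at ωB97M-V/def2-TZVP//B3LYP-D3(BJ)/def2-SVP. The calculation places the members in rising order of the barrier in electronic energy above the separated molecules at ωB97M-V/def2-TZVP//B3LYP-D3(BJ)/def2-SVP in the gas phase: the dimethoxyboryl member, 2.7 kcal/mol; the 3-pyridyl member, 5.8 kcal/mol, and the 2-pyridyl member, 6.0 kcal/mol, and the 4-fluorophenyl member, 6.5 kcal/mol, about the same. The series spans a range of 3.8 kcal/mol between the lowest and the highest value of the barrier in electronic energy above the separated molecules at ωB97M-V/def2-TZVP//B3LYP-D3(BJ)/def2-SVP in the gas phase in the series.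

Now one quantity at a time, beginning with the energy of the whole reaction. How does the reaction energy change from member to member? The four values stand in rising order of the reaction energy in electronic energy between the separate, relaxed molecules of the two sides at ωB97M-V/def2-TZVP//B3LYP-D3(BJ)/def2-SVP in the gas phase: the 2-pyridyl member, -111.0 kcal/mol; the 3-pyridyl member, -109.7 kcal/mol, and the 4-fluorophenyl member, -109.5 kcal/mol, about the same; the dimethoxyboryl member, -106.9 kcal/mol.

The next questions concern the atoms themselves. What charge does C4, the atom that bears the group, carry at the transition state? By bond order is meant the Wiberg bond order in the IAO basis, by charge the IAO charge, at B3LYP-D3(BJ)/def2-SVP. The charges there stand in rising order of the charge on C4 at the transition state: the dimethoxyboryl member, -0.14 e; the 2-pyridyl member, -0.03 e, and the 3-pyridyl member, -0.03 e, and the 4-fluorophenyl member, -0.03 e, about the same.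

What about C6, the neighbour of C4 in the alkyne? The optimised structures have C6 with a charge of -0.22 e at the transition state of the 3-pyridyl member and C6 with a charge of -0.20 e at the transition state of the dimethoxyboryl member. Beside these stand C6 with a charge of -0.21 e at the transition state of the 2-pyridyl member and C6 with a charge of -0.22 e at the transition state of the 4-fluorophenyl member.

How long are the two forming bonds at the saddle point? The 3-pyridyl structure has 2.26 Å for C1-C6 and 2.69 Å for N9-C4 at the transition state of the 3-pyridyl member, and the dimethoxyboryl structure has 2.25 Å for C1-C6 and 2.70 Å for N9-C4 at the transition state of the dimethoxyboryl member. The 2-pyridyl structure has 2.24 Å for C1-C6 and 2.71 Å for N9-C4 at the transition state of the 2-pyridyl member, and the 4-fluorophenyl structure has 2.24 Å for C1-C6 and 2.74 Å for N9-C4 at the transition state of the 4-fluorophenyl member.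

How far along the path does the saddle point lie? In the computed paths, the transition state is early in all four members. In terms of bond order, the two forming bonds have made 14% of their change in bond order on average at the transition state of the 3-pyridyl member, and the two forming bonds have made 13% of their change in bond order on average at the transition state of the dimethoxyboryl member. Likewise, the two forming bonds have made 14% of their change in bond order on average at the transition state of the 2-pyridyl member, and the two forming bonds have made 14% of their change in bond order on average at the transition state of the 4-fluorophenyl member.

Last comes the question of how evenly the two new bonds change. The computed structures carry a synchronicity of 0.64 at the transition state of the 3-pyridyl member and a synchronicity of 0.65 at the transition state of the dimethoxyboryl member. Beside these stand a synchronicity of 0.63 at the transition state of the 2-pyridyl member and a synchronicity of 0.62 at the transition state of the 4-fluorophenyl member.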